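The bonds to be made and broken are read off `CC1(C)C(=O)c2ccc(F)cc2[C@@H](n2ccccc2=O)[C@@H]1[OH:8].CN(C)c1cc[n+:5]([C:9](C)=O)cc1.CC(=O)[O-:1]>>CC1(C)C(=O)c2ccc(F)cc2[C@@H](n2ccccc2=O)[C@@H]1[O:8][C:9](C)=O.CC(=O)[OH:1].CN(C)c1cc[n:5]cc1`: O8-C9 and H8-O1 form, and C9-N5 and O8-H8 break. In kind, the step is an acyl transfer from an acyl pyridinium ion to an alcohol, with a carboxylate taking the proton.

Which groups stand around the reacting atoms? O8 is the hydroxyl oxygen of the substrate, on a ring carbon with two carbon neighbours: one carries two methyl groups, the other the nitrogen of a pyridone ring. C9 is the carbonyl carbon of the acetyl group; it carries a methyl group and is bonded to N5, which bears the formal positive charge of the acetyl dimethylaminopyridinium. The dimethylamino group stands opposite N5 in that ring. O1 is an oxygen of the acetate, which bears the formal negative charge.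

How long are the breaking bonds in the reactants? The calculation yields a C9-N5 distance of 1.48 Å at the start of the path and O8-H8 at 1.01 Å at the path's start. And the new bonds in the products? The computed structure has O8-C9 measuring 1.38 Å at the end of the path and H8-O1 at 0.98 Å at the end of the path.

Where does H8 stand between O8 and O1 in the transition structure, and how close is O8 to C9? The saddle point shows O8-C9 at 1.96 Å and H8-O1 at 1.14 Å and C9-N5 at 1.53 Å and O8-H8 at 1.29 Å in the transition state.

GFN2-xTB gave the bond orders, of Wiberg's kind. How much of each bond is present in that structure? Around C9, the computed values are a bond order of 0.31 for O8-C9 in the transition structure and a bond order of 0.82 for C9-N5. Around H8, they are a bond order of 0.52 for H8-O1 and a bond order of 0.30 for O8-H8.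

What is the barrier, and where does the step close? The source of geometries and energies is a neural network potential named OrbMol v2. The potential was fitted to ωB97M-V with def2-TZVPD. A small network trained on similar steps at the potential's target DFT level corrected the electronic energies. Barriers count from the starting minimum, in gas-phase electronic energy; at the start of the path the molecules lie together as a single complex. For the climb, the computation finds a barrier of 7.3 kcal/mol. The step closes with an energy change of -11.5 kcal/mol between the minima at either end, where the products lie together as one complex. Only one starting conformer and arrangement of the partners was followed. The electronic energies include no zero-point energy, while a hydrogen moves in this step. At the end of this path the pyridine has left the carbon; a shallow tetrahedral adduct on the way is not ruled out at the reference level.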